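`[Au+:5]<-1(<-[C:4](#[C:2]1c1cc(Nc2c(C(=O)OCC)nc3ccccc3n2)ccc1[NH2:3])C)<-[P:1](C)(C)C`

Both sides of this step keep the same quinoxaline with its ethyl ester, the amino link from it to the aryl ring, and the methyl group on C4. Here is the step: `[Au+:5]<-1(<-[C:4](#[C:2]1c1cc(Nc2c(C(=O)OCC)nc3ccccc3n2)ccc1[NH2:3])C)<-[P:1](C)(C)C>>[Au:5]([C:2]1=[C:4](C)[NH2+:3]c2ccc(cc12)Nc1c(C(=O)OCC)nc2ccccc2n1)<-[P:1](C)(C)C`. At the start Au5 carries trimethylphosphine. An arrow shows a ligand atom that lends electrons to the metal, and neighbouring carbons with arrows are held side-on as one unit. The step is the closure of a five-membered ring by a neighbouring heteroatom on a gold-bound alkyne. As the drawing has it, C4-N3 forms, and Au5-C4 breaks. The origin of energies and structures is the neural network potential OrbMol v2. The whole carries one positive charge in all, with no counterion.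

The forecaster had the drawing, the kind of step, the method and a note on the starting form, and no number. The forecaster took the compact, strongly donating phosphine opposite the alkyne to make the gold a fairly strong activator, one that slid onto C2, which sits on the aryl ring and can hold the metal, while C4, with only its methyl group, took up positive character. It judged N3, a primary aniline nitrogen, a decent nucleophile, helped by the amino-heteroaryl group para to it and held back a little by the ester. The main cost it saw was geometric: in this endo closure the alkyne had to bend hard and the nitrogen lone pair had to twist out of conjugation to reach C4, and it therefore looked for a moderate barrier, not a tiny one. On the product side it weighed the new carbon-nitrogen bond, a new ring that it mistook for aromatic (N3 has no lone pair left to make it so) and a firm gold-vinyl bond against an ammonium nitrogen with nothing around to stabilise it, and it settled on a modest release of energy. From that it placed the saddle point somewhat early to central, with the forming bond still clearly longer than a finished one and the metal partway through its slip.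

OrbMol v2 aims to copy ωB97M-V/def2-TZVPD; a small network trained at that level on similar steps corrected its electronic energies. Zero-point energy is left out of the electronic energies. Gas-phase electronic energy is meant, counted from the starting minimum. This step has a barrier of 14.9 kcal/mol. The barrier is that of a single initial conformer. On the barrier the forecaster gave 14.0 kcal/mol, which is 0.9 kcal/mol too low. The step ends 3.9 kcal/mol below its start and has a return barrier of 18.8 kcal/mol. The forecast of -8.0 kcal/mol for the end minus the start proved 4.1 kcal/mol too low.

The end drawing carries an indole ring, with the gold on C2 and the methyl group on C4. C4-N3 is 2.31 Å in the transition state and 1.53 Å at the end. The forecast of 2.02 Å for C4-N3 at the saddle point came out 0.29 Å too short. Au5-C4 is 2.28 Å at the start, 2.83 Å in the transition state and 3.14 Å at the end. The guess of 2.60 Å for Au5-C4 in the transition state came out 0.23 Å too short. Au5-C2 passes from 2.32 Å through 2.11 Å in the transition structure to 2.07 Å. C2-C4 moves from 1.22 Å through 1.26 Å in the transition state to 1.33 Å. At the transition state the angle Au5-C2-C4 comes to 112°; it is 73° at the start and 134° at the end. The angle P1-Au5-C2 is 170° both at the saddle point and at the end. At the start Au5-P1 is 2.30 Å, at the saddle point 2.30 Å, at the end 2.31 Å. The earlier and later steps of the cycle were left out.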